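In `C[C:8]#[N+:7][C-:2](C)[CH:10]=[C:1](C)[CH3:3]>>C/[CH:8]=[N:7]/[C:2](C)=[CH:10]\[C:1](C)=[CH2:3]`, a methyl group sits on C8, another on C2, and C1 carries two, one of them C3, the carbon holding H3. C10 bears a single hydrogen and links C2 to C1. As drawn, from left to right, this step is a [1,6] shift of hydrogen from a methyl group, cis to the dipole on the far carbon of the vinyl group, to the nitrile carbon of a C-vinyl nitrile ylide, giving a 2-azatriene. In the reactant N7 bears the formal positive charge and C2 the formal negative one; the product shows no formal charges. C8 holds no hydrogen in the reactant. H3 passes from C3 to C8: H3-C3 breaks and H3-C8 forms. C3-C1 rises to a double bond, leaving C3 a methylene end. C1-C10 drops to a single bond, and C10-C2 rises to a double bond. In the product C8 is double-bonded to N7. As its zero a barrier has the reactant at its lowest located minimum; the barriers told here are electronic energies, all at B3LYP-D3(BJ)/def2-SVP; a solvent model enters by single points alone, on the geometries optimised in the gas phase. This step's barrier stands at 11.2 kcal/mol in the gas phase and at 12.5 kcal/mol in a conductor-like polarizable continuum model of acetonitrile; that makes a shift of +1.3 kcal/mol. Across the 166 steps counted in this class, the shift of the barrier has +1.2 kcal/mol as its median and +0.8 kcal/mol to +1.5 kcal/mol as the span of eight in ten; this step does not belong to those counted and lies within that span. Turning to a further step of this class, the barrier in the gas phase plus 1.2 kcal/mol serves as the estimate of the one in the conductor-like model of acetonitrile; the margin that goes with the estimate is 0.4 kcal/mol, the span's greatest distance from the median; the margin is as wide as the shift scatters in the class and says nothing of a model's accuracy. This step's barrier by the rule is 11.2 kcal/mol plus 1.2 kcal/mol, which is 12.4 kcal/mol; the barrier computed in the conductor-like model of acetonitrile is 12.5 kcal/mol, so that 0.1 kcal/mol lies between the two, inside the margin; with nothing added the gap would be 1.3 kcal/mol.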